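Bonds to make and break, read off `N#C[c:7]1[cH:1][cH:6]o[cH:5]1.C[N:4]=[O:2]>>C[N:4]1[C@@H:5]2O[C@@H:6]([CH:1]=[C:7]2C#N)[O:2]1`: C5-N4 and C6-O2 are new on the product side, and no pair of bonded atoms comes apart. As drawn, from left to right, this step is a hetero-Diels-Alder reaction of a diene with a heterodienophile. The diene `N#C[c:7]1[cH:1][cH:6]o[cH:5]1` is a furan with a cyano group on C7; its ring oxygen joins C5 and C6, and each of those two carbons carries one hydrogen. The heterodienophile `C[N:4]=[O:2]` is nitrosomethane: N4 carries the methyl group and is double-bonded to O2. N4 bonds to C5, the ring carbon next to the cyano-bearing C7, and O2 bonds to C6, the ring carbon next to C1. What goes are double bonds: C5-C7 drops to a single bond, C1-C6 drops to a single bond, and N4-O2 drops to a single bond. C7-C1 rises to a double bond, the one carbon-carbon double bond of the product, with the cyano group on C7 and a hydrogen on C1. The product `C[N:4]1[O:2][C@@H:6]2[CH:1]=[C:7](C#N)[C@H:5]1O2` is bicyclic: a six-membered ring runs C5, C7, C1, C6, O2, N4, and the furan oxygen spans C5 and C6 across it. C5 has single bonds to that oxygen, N4, C7 and its hydrogen; C6 has single bonds to that oxygen, O2, C1 and its hydrogen. N4 ends with three single bonds, to the methyl carbon, C5 and O2. A reaction energy is the difference between the separate, relaxed molecules of the two sides; the comparison is of electronic energies in the gas phase; the geometries come from B3LYP-D3(BJ)/def2-SVP and stay the same at both levels. The reaction energy of this step is 1.9 kcal/mol at B3LYP/def2-SVP, -3.2 kcal/mol at B3LYP-D3(BJ)/def2-SVP: a shift of -5.1 kcal/mol; the two levels give the reaction energy opposite signs. Among the 648 steps counted for this class, the median shift is -6.7 kcal/mol and eight of ten fall between -8.3 kcal/mol and -5.1 kcal/mol; this step, one of those counted, lies at the upper end of that span. As to a further step of the class, the class's rule gives its reaction energy at B3LYP-D3(BJ)/def2-SVP as the one at B3LYP/def2-SVP less 6.7 kcal/mol, usually to within 1.6 kcal/mol, as far as that span reaches from the median; the margin tells how well the one level can stand in for the other in this class, not how accurate either is. On this step: 1.9 kcal/mol less 6.7 kcal/mol gives -4.8 kcal/mol; the calculation at B3LYP-D3(BJ)/def2-SVP has -3.2 kcal/mol; 1.6 kcal/mol apart, inside the margin.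

How often such an estimate holds was counted on some computed cases of the class; for further cases it may hold less often.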